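`CCC[C:1]1=[C:4](C)[CH2:5][S:6](=O)(=O)[CH2:3]1`

You have a propyl group on C1, a methyl group on C4, and a sulfonyl group between two methylene carbons, C3 and C5: `CCC[C:1]1=[C:4](C)[CH2:5][S:6](=O)(=O)[CH2:3]1>>CCC[C:1]([C:4](C)=[CH2:5])=[CH2:3].O=[S:6]=O`. As drawn, from left to right, this step is a cheletropic loss of sulfur dioxide from a 3-sulfolene to a diene.

Let us go round the ring of the reactant. What do you see there? Five atoms make up this ring: C1, C4, C5, S6 and C3. C1 and C4 are joined by the ring's double bond, and each of these two carbons bears one alkyl group and no hydrogen. C3 and C5 each bear two hydrogens, and each is bonded to S6. S6 carries two oxygens, doubly bonded as drawn, and its other two bonds are the ones to those methylene carbons. Are the two halves of the ring alike? They are different: C1, with the propyl group, is bonded to C3, while C4, with the methyl group, is bonded to C5.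

Which bonds change? Two bonds break, C5-S6 and C3-S6, and S6 leaves with its two oxygens as sulfur dioxide. C5-C4 rises to a double bond, C1-C3 rises to a double bond, and C4-C1 drops to a single bond. What is new in the organic product? The ring is gone, and C3 and C5 are now the methylene ends of an open-chain diene, with the propyl group still on C1 and the methyl group still on C4.

On geometries from B3LYP-D3(BJ)/def2-SVP throughout: electronic energies in the gas phase, with barriers from the reactant at its lowest located minimum. +4.9 kcal/mol: by so much this step's barrier moves from B3LYP-D3(BJ)/def2-SVP, 22.1 kcal/mol, to B3LYP-D3(BJ)/def2-TZVP, 27.0 kcal/mol. Among the 477 steps of its class computed alike the median move is +5.2 kcal/mol; between +3.7 kcal/mol and +6.3 kcal/mol lie eight of ten: this step lies inside that span. In eight of ten or more of these steps the class's median, added to the barrier at B3LYP-D3(BJ)/def2-SVP, gave the barrier at B3LYP-D3(BJ)/def2-TZVP to within 1.5 kcal/mol: on a next step of the class computed alike allow for that much. For this step too the sum came within the allowance: 27.3 kcal/mol, 0.3 kcal/mol from its barrier at B3LYP-D3(BJ)/def2-TZVP. This step's barrier is better taken from ωB97M-V/def2-TZVP, which on the same geometries gives 35.5 kcal/mol.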